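Which end of the alkene takes the oxygen when `C=C[C:4]#[N+:9][O-:6]` adds across `CO/[CH:2]=[CH:5]/[N+](=O)[O-]`? The nitrile oxide carries a vinyl group on C4, and its reacting chain runs from C4 through N9 to O6, as the labels show: `C=C[C:4]#[N+:9][O-:6]`. The alkene offers a carbon-carbon double bond between C2 and C5, with a methoxy group on C2 and a nitro group on C5: `CO/[CH:2]=[CH:5]/[N+](=O)[O-]`. The two ends of the chain, C4 and O6, each have to bond to one alkene carbon, so a ring of five atoms closes, made up of C4, N9, O6, C2 and C5. Two pairings are open.

On the nitro-bearing carbon at oxygen path, `C=C[C:4]#[N+:9][O-:6].CO/[CH:2]=[CH:5]/[N+](=O)[O-]>>C=C[C:4]1=[N:9][O:6][C@H:5]([N+](=O)[O-])[C@H:2]1OC`, C4-C2 forms and O6-C5 forms. The product is `C=CC1=NO[C@H]([N+](=O)[O-])[C@H]1OC`. On the nitro-bearing carbon at carbon path, `C=C[C:4]#[N+:9][O-:6].CO/[CH:2]=[CH:5]/[N+](=O)[O-]>>C=C[C:4]1=[N:9][O:6][C@@H:2](OC)[C@@H:5]1[N+](=O)[O-]`, C4-C5 forms and O6-C2 forms. The product is `C=C[C:4]1=[N:9][O:6][C@@H:2](OC)[C@@H:5]1[N+](=O)[O-]`. The ring oxygen thus has a nitro-bearing neighbour in one product and a methoxy-bearing neighbour in the other. Both products keep the vinyl group on C4. In both, C2-C5 drops to a single bond, and C4-N9, drawn as a triple bond in the nitrile oxide, stands as a double bond in the ring. The two paths share all of this and differ in one thing: which alkene carbon meets C4 and which meets O6.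

The drawn structures settle which bonds must change, and they leave three matters open. How far apart are the bonding atoms at each transition state? How high is each barrier? Which of the two ring products lies lower in energy?

The nitro-bearing carbon at oxygen path comes first. At its transition state the reacting atoms form a ring of five atoms. Two forming bonds join the molecules here, and the calculation has lengths of 2.04 Å for C4-C2 and 2.27 Å for O6-C5 at the transition state of the nitro-bearing carbon at oxygen path. Distances alone leave the electronic change unstated, and bond orders supply it. Bond orders are Wiberg bond orders in the IAO basis, at B3LYP-D3(BJ)/def2-SVP. On that scale, C4-C2 has made 41% of its change in bond order at the transition state of the nitro-bearing carbon at oxygen path, and O6-C5 has made 23% of its change in bond order.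

The nitro-bearing carbon at carbon path also passes through a transition state in which the reacting atoms form a ring of five atoms. Its forming bonds are C4-C5 and O6-C2, and the optimised structure has lengths of 2.19 Å for C4-C5 and 2.29 Å for O6-C2 at the transition state of the nitro-bearing carbon at carbon path. On the same scale, C4-C5 has made 30% of its change in bond order, and O6-C2 has made 24% of its change in bond order.

What do these two saddle points come to in energy? What follows is electronic energy at ωB97M-V/def2-TZVP on geometries from B3LYP-D3(BJ)/def2-SVP in the gas phase wherever nothing else is named, with each barrier counted from the separated molecules. Which path has the lower barrier, and by how much? Going from the nitro-bearing carbon at oxygen path to the nitro-bearing carbon at carbon path lowers the barrier in electronic energy above the separated molecules at ωB97M-V/def2-TZVP//B3LYP-D3(BJ)/def2-SVP in the gas phase by 5.8 kcal/mol, from 17.5 kcal/mol to 11.7 kcal/mol. With these two barriers in place, the nitro-bearing carbon at carbon path is favoured over the nitro-bearing carbon at oxygen path, of the paths computed.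

What sets the two transition states apart? One question concerns the balance of the new bonds on the path with the nitro-bearing carbon at oxygen: which of them has come further? At the transition state of the nitro-bearing carbon at oxygen path, O6-C5 is less advanced than C4-C2. Another concerns the position of each saddle point on the way from the starting molecules to the ring. The transition state is early in both paths.

The two ring products can be set side by side as well: the reaction energy in electronic energy between the separate, relaxed molecules of the two sides at ωB97M-V/def2-TZVP//B3LYP-D3(BJ)/def2-SVP in the gas phase on the nitro-bearing carbon at oxygen path, -43.5 kcal/mol, is higher than that on the nitro-bearing carbon at carbon path, -49.2 kcal/mol. Read at the level used for the geometries, the two saddle points give a second pair of barriers: the barrier in electronic energy above the separated molecules at B3LYP-D3(BJ)/def2-SVP in the gas phase on the nitro-bearing carbon at oxygen path, 12.3 kcal/mol, is higher than that on the nitro-bearing carbon at carbon path, 7.0 kcal/mol.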